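This step, `[H]/N=[CH:4]/[C:2](=[O:9])[NH:3]N>>[O+:9]#[C-:2].[H]/N=[CH:4]/[NH:3]N`, has to make one bond, N3-C4, and has to break two, C2-C4 and N3-C2. By its class are meant the steps of two public data sets, computed anew, that share its pattern of bonds formed, broken and changed in order between the same elements.

What is the starting molecule? It is an open chain, with no ring as drawn. C2 is a carbonyl carbon, double-bonded to O9, and it stands between C4 and N3. C4 is an imine carbon: it bears one hydrogen and a double bond to an unlabelled nitrogen, and that nitrogen carries a hydrogen of its own. N3 is the inner nitrogen of a hydrazide: it bears one hydrogen and a single bond to an unlabelled terminal amino nitrogen.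

Which atoms carry the change? C2 is the atom that leaves: both of its bonds to the rest of the chain, C2-C4 and N3-C2, break in the same step. C4 and N3, joined through C2 in the reactant, become direct neighbours through N3-C4. At the saddle point three of the four labelled atoms, C2, N3 and C4, form a ring, and C2-O9 lies outside it.

Which bonds stand apart from the change? The imine double bond at C4 and the nitrogen-nitrogen bond at N3 are drawn alike on both sides of the arrow.

What is new in the products? One molecule gives two. C2 and O9 depart as carbon monoxide, with C2-O9 drawn as a triple bond, a formal negative charge on C2 and a formal positive charge on O9; C2 now bears O9 alone. The other product holds the new bond N3-C4, an open chain of one carbon and three nitrogens.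

Both barriers are electronic energies in the gas phase, counted from the minimum at the reactant end of the path, on geometries from B3LYP-D3(BJ)/def2-SVP. The barrier of this step: 85.6 kcal/mol at M06-2X/def2-TZVP; 86.6 kcal/mol at ωB97M-V/def2-TZVP; the move, +1.0 kcal/mol. Its class, 58 steps computed alike, has a median of +0.1 kcal/mol for that change, with eight of ten from -0.9 kcal/mol to +0.8 kcal/mol: this step lies over the upper end of that span. Between M06-2X/def2-TZVP and ωB97M-V/def2-TZVP the class's median move is small, +0.1 kcal/mol: on a next step of this class computed alike it is the allowance that counts: 1.0 kcal/mol around the barrier at M06-2X/def2-TZVP with the median added, as in eight of ten or more of these steps. This step's own sum, 85.7 kcal/mol, misses its barrier at ωB97M-V/def2-TZVP by 0.9 kcal/mol: within the allowance; that allowance is the span's longer side: a step can lie beyond the nearer end of the span and within the allowance; taken as it is, the barrier at M06-2X/def2-TZVP misses that at ωB97M-V/def2-TZVP by 1.0 kcal/mol; this step is one of the 58 steps counted.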